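`FC(F)(F)O[C:3]1=[C:1](Cl)[C:9](=[O:10])[C:8](=[O:7])[O:5]1`

O5-C8 and C8-C9 are the two bonds to keep your eye on in `FC(F)(F)O[C:3]1=[C:1](Cl)[C:9](=[O:10])[C:8](=[O:7])[O:5]1>>[O+:7]#[C-:8].FC(F)(F)O[C:3](=[O:5])[C:1](Cl)=[C:9]=[O:10]`. The step drawn here, read from left to right, is a loss of carbon monoxide from a furan-2,3-dione to an alpha-oxoketene.

What do you have on the left? One molecule, `[O:7]=[C:8]1[O:5][C:3](OC(F)(F)F)=[C:1](Cl)[C:9]1=[O:10]`, with a ring of five atoms: one oxygen and four carbons. O5 is the ring oxygen. C8 is a carbonyl carbon, double-bonded to O7 and joined in the ring to O5 and C9. C9 is a second carbonyl carbon, with O10 as its oxygen, and C1 and C3 share the ring's carbon-carbon double bond. What stands on the right? Two molecules: carbon monoxide, `[C-]#[O+]`, and the open-chain ketene `O=C=C(Cl)C(=O)OC(F)(F)F`.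

Which bonds are gone? O5-C8 breaks, C8-C9 breaks, and the ring is open. Which bonds are new? None joins two atoms that were apart on the left; the new bonds lie between neighbours. O5-C3 rises to a double bond, and C9-C1 rises to a double bond, while C1-C3 drops to a single bond. C8-O7, double in the ring, is triple in carbon monoxide, where C8 bears the formal negative charge and O7 the positive one.

What sits at the reacting atoms? C1 carries a chlorine atom. C3 carries a trifluoromethoxy group, and on the right C3 is the carbonyl carbon of a trifluoromethyl ester, with O5 as its carbonyl oxygen.

The two reaction energies told here are taken between the separate, relaxed molecules of the two sides, as the product side's energy less the reactant side's; the geometries, the harmonic frequencies and the energies all come from one level, B3LYP-D3(BJ)/def2-SVP in the gas phase; throughout this class one molecule becomes two; free energies are for ideal gases at 298.15 K, each species at 1 atm. For this step the calculation gives a reaction energy of 9.8 kcal/mol in electronic energy and of -5.0 kcal/mol in free energy: its correction is -14.8 kcal/mol. The entropy term alone comes to -12.5 kcal/mol: two molecules move and turn freely where one did, and what was vibration is now free motion; the remaining -2.3 kcal/mol of the correction comes from zero-point energy and thermal enthalpy. Leaving the class aside and counting all 8,144 computed steps in which one molecule becomes two, none larger than 24 non-hydrogen atoms, the corrections have their median at -15.1 kcal/mol; -17.1 kcal/mol to -13.3 kcal/mol holds four in five; for a similar step of a class not counted here: take 15.1 kcal/mol off its electronic reaction energy; margin 2.0 kcal/mol. The margin is too narrow for some kinds of splitting, though, which take off about 18 kcal/mol. The 350 steps counted for this class have their median correction at -15.7 kcal/mol, and four in five of the corrections lie between -16.2 kcal/mol and -14.9 kcal/mol; this step lies over that range. For a further step of the class: take 15.7 kcal/mol off its electronic reaction energy to obtain the one in free energy; margin 0.8 kcal/mol, that range's farthest reach from its median; neither margin says how accurate a reaction energy is at this level: each measures the spread of the correction. The coarser rule, worked on this step, gives -5.3 kcal/mol where the calculation has -5.0 kcal/mol: 0.3 kcal/mol apart, inside the coarser rule's margin of 2.0 kcal/mol. The class's rule on this step: 9.8 kcal/mol less 15.7 kcal/mol gives -5.9 kcal/mol, 0.9 kcal/mol from the computed -5.0 kcal/mol, outside the class's margin of 0.8 kcal/mol; the nearer estimate is the coarser one.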